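I start with the two molecules. In `[BH3-:1][NH3+:7]` the boron B1 carries three hydrogens, H1 among them, and the nitrogen N7 carries three, H7 among them. In `C/[N:4]=[CH:2]/C1CC1` the double bond C2-N4 has a methyl group on N4. C2 holds a cyclopropyl ring and one hydrogen. The products are `[BH2:1][NH2:7]` and `C[NH:4][CH2:2]C1CC1`, so H7 has to go to N4 and H1 to C2. H7-N7 and B1-H1 break. H7-N4 and H1-C2 form. C2-N4 drops to a single bond.

Now the height of the saddle point between these partners. How high is it? And what does the word barrier stand for here? Which kind of energy do I quote, and does the number stay put when I change the level?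

I fix my convention: unless something else is named, an energy here is an electronic energy at ωB97M-V/def2-TZVP on geometries from B3LYP-D3(BJ)/def2-SVP in the gas phase, and a barrier is counted from the separated molecules. On that footing the calculation gives a 13.6 kcal/mol barrier in electronic energy above the separated molecules at ωB97M-V/def2-TZVP//B3LYP-D3(BJ)/def2-SVP in the gas phase. That is my starting point.

Zero-point energy comes next, and I write down a 12.0 kcal/mol barrier in electronic energy with zero-point energy above the separated molecules at ωB97M-V/def2-TZVP//B3LYP-D3(BJ)/def2-SVP in the gas phase. Enthalpy is my next stop, with an 11.2 kcal/mol barrier in enthalpy above the separated molecules at ωB97M-V/def2-TZVP//B3LYP-D3(BJ)/def2-SVP in the gas phase. Then free energy, with every vibration harmonic: I note a 22.8 kcal/mol barrier in free energy (harmonic, 1 atm) above the separated molecules at ωB97M-V/def2-TZVP//B3LYP-D3(BJ)/def2-SVP in the gas phase.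

The treatment after Grimme gives each vibration an entropy between that of a harmonic oscillator and that of a free rotor, nearer the rotor the softer the vibration, and it keeps zero-point energy and enthalpy harmonic. With it I note a 23.3 kcal/mol barrier in free energy (low modes after Grimme, 1 atm) above the separated molecules at ωB97M-V/def2-TZVP//B3LYP-D3(BJ)/def2-SVP in the gas phase.

The standard state is my final switch. I take a 20.9 kcal/mol barrier in free energy (harmonic, 1 M) above the separated molecules at ωB97M-V/def2-TZVP//B3LYP-D3(BJ)/def2-SVP in the gas phase. With the Grimme treatment, I take a 21.4 kcal/mol barrier in free energy (low modes after Grimme, 1 M) above the separated molecules at ωB97M-V/def2-TZVP//B3LYP-D3(BJ)/def2-SVP in the gas phase.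

Next I keep the geometries and change the level. Side by side, the barrier in electronic energy above the separated molecules in the gas phase, always with the saddle point and the minima on both sides as optimised at B3LYP-D3(BJ)/def2-SVP, comes to 6.5 kcal/mol at B3LYP-D3(BJ)/def2-SVP, 15.6 kcal/mol at B3LYP/6-31G(d), 10.9 kcal/mol at M06-2X/6-31G(d), 8.3 kcal/mol at ωB97X-D/def2-SVP and 13.6 kcal/mol at ωB97M-V/def2-TZVP. I go through the shifts one at a time. Set against B3LYP-D3(BJ)/def2-SVP, B3LYP/6-31G(d)//B3LYP-D3(BJ)/def2-SVP raises the barrier, counted from the separated molecules, by 9.1 kcal/mol, both in electronic energy in the gas phase. Next, set against B3LYP-D3(BJ)/def2-SVP, M06-2X/6-31G(d)//B3LYP-D3(BJ)/def2-SVP raises the barrier, counted from the separated molecules, by 4.5 kcal/mol, both in electronic energy in the gas phase. And set against B3LYP-D3(BJ)/def2-SVP, ωB97X-D/def2-SVP//B3LYP-D3(BJ)/def2-SVP raises the barrier, counted from the separated molecules, by 1.9 kcal/mol, both in electronic energy in the gas phase.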